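Which bonds have to be made and broken between the named atoms of `Fc1c(F)c(F)c([C@@H:7]([CH3:6])[O:2][CH:4]=[O:3])c(F)c1F>>Fc1c(F)c(F)c([CH:7]=[CH2:6])c(F)c1F.[O:2]=[CH:4][OH:3]`? The step drawn here, read from left to right, is an ester pyrolysis (syn elimination of an acid from a carboxylic or carbonic ester).

One bond forms, H6-O3. Two bonds break, H6-C6 and C7-O2. Hydrogen H6 therefore changes partner, from carbon C6 to oxygen O3, and oxygen O2 parts from carbon C7.

Which bonds stay in place and change their order? There are three of them. C6-C7, a single bond in the reactant, rises to a double bond. O2-C4 also rises to a double bond. C4-O3 drops to a single bond.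

What does the reactant carry at these atoms? The molecule `[CH3:6][C@@H:7]([O:2][CH:4]=[O:3])c1c(F)c(F)c(F)c(F)c1F` is a formate ester with a pentafluorophenyl group on its alkyl part. C7 is a stereocentre as drawn, and it bears one hydrogen, the methyl carbon C6, the oxygen O2 and a six-membered carbon ring. Five carbons of that ring carry fluorine, and the sixth is bonded to C7. C6 carries three hydrogens, H6 among them. O2 links C7 to C4, and C4 bears one hydrogen and the doubly bonded oxygen O3.

What do the reacting atoms make at the saddle point? There, H6, O3, C4, O2, C7 and C6 form a ring of six atoms.

What comes out of the step? Two molecules do: `[CH2:6]=[CH:7]c1c(F)c(F)c(F)c(F)c1F`, pentafluorostyrene, with a new vinyl group on its fluorinated ring, and `[O:2]=[CH:4][OH:3]`, formic acid, where O3 now bears the former H6 and O2 is the carbonyl oxygen.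

Gas phase, electronic energies, barriers from the reactant at its lowest located minimum; the geometries come from B3LYP-D3(BJ)/def2-SVP. From B3LYP/def2-SVP to B3LYP-D3(BJ)/def2-SVP this step's barrier goes from 45.0 kcal/mol to 44.8 kcal/mol: by -0.2 kcal/mol. Among the 151 steps of its class computed alike the median move is -0.2 kcal/mol; between -1.1 kcal/mol and +0.7 kcal/mol lie eight of ten: this step lies inside that span. A small median move, -0.2 kcal/mol: what counts on a next step of this class computed alike is the allowance, 0.9 kcal/mol around the barrier at B3LYP/def2-SVP with the median added: it held in eight of ten or more of these steps. For this step the sum is 44.8 kcal/mol and the barrier at B3LYP-D3(BJ)/def2-SVP 44.8 kcal/mol: 0.0 kcal/mol apart, within the allowance; taken as it is, the barrier at B3LYP/def2-SVP misses that at B3LYP-D3(BJ)/def2-SVP by 0.2 kcal/mol; this step is itself among the 151 steps counted.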